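`C1[C@@H]2C[C@:9]2([OH:2])[CH2:1]1`

The bonds C1-H2, O2-H2 and C9-C1 are the ones to be made and broken in `C1[C@@H]2C[C@:9]2([OH:2])[CH2:1]1>>C([C@@H]1C[C:9]1=[O:2])[CH3:1]`. A carbon-hydrogen bond forms, a carbon-carbon bond breaks, a hydrogen-oxygen bond breaks and a carbon-oxygen single bond becomes a double bond: this step and the other members of its class, steps that start from one molecule, taken from two public data sets and computed anew, share this pattern of bonds. Of a structure only the changing bonds, and which of them have an atom in common, decide on membership; 10 non-hydrogen atoms is the largest member's size.

The reactant is a neutral bicyclic alcohol of five carbons, drawn as a three-membered ring and a four-membered ring that share one carbon-carbon bond. C9 is one of the two shared carbons. It carries the hydroxyl group, O2 with H2 on it, and is bonded to three ring carbons: the methine carbon at the other end of the shared bond, an unlabelled methylene carbon of the three-membered ring, and C1. C1 is a methylene carbon of the four-membered ring, bonded to C9 and to another unlabelled methylene carbon, which is bonded in turn to the methine carbon. In this step H2 passes from O2 to C1: O2-H2 breaks and C1-H2 forms. C9-C1 breaks, and the four-membered ring opens. O2-C9 rises to a double bond. At the saddle point the reacting atoms C1, C9, O2 and H2 form a ring of four atoms. The product is a cyclopropanone: C9 now bears O2 as a carbonyl oxygen, and C1, with the former H2 as its third hydrogen, is the methyl end of an ethyl group on the methine carbon.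

In this class one molecule passes through the saddle point; its barriers here are measured from the minimum at the reactant end of the path, at B3LYP-D3(BJ)/def2-SVP, on that level's own geometries and harmonic frequencies, the gas ideal at 1 atm, 298.15 K. A free energy of activation holds more than the electronic barrier: the changes in zero-point energy and thermal enthalpy, and the entropy change times minus the temperature. -4.6 kcal/mol: that is the correction of this step, whose barrier is 79.5 kcal/mol in electronic energy and 74.9 kcal/mol in free energy. The class is counted over 191 steps: their median correction is -5.2 kcal/mol, and four in five of them fall between -6.4 kcal/mol and -3.9 kcal/mol; the step told here lies inside that range. An estimate for a further step of the class: its electronic barrier with 5.2 kcal/mol taken off, give or take 1.3 kcal/mol; at least four counted steps in five bear that out. Tried on this step: 79.5 kcal/mol with 5.2 kcal/mol taken off comes to 74.3 kcal/mol; the calculation gives 74.9 kcal/mol: 0.6 kcal/mol off, inside the margin.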